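Which bonds have to be made, and which broken, in `C[c:1]1c(=O)o[cH:8][cH:9][cH:2]1.OC[C:3]#[CH:5]>>C[C@@:1]12C(=O)O[C@@H:8]([CH:9]=[CH:2]1)[C:3](CO)=[CH:5]2`?

As drawn, from left to right, this step is a Diels-Alder reaction of a 2-pyrone with an alkyne.

C1-C5 and C8-C3 are the two bonds to be made, each between two carbon atoms, and the drawing shows no bond broken outright. On the left stand two molecules. One is a six-membered unsaturated lactone, the pyrone, in which C1, C2, C9 and C8 run in a row from the carbonyl carbon to the ring oxygen. The methyl group sits on C1, and C8 carries a hydrogen and the ring oxygen. The other molecule is propargyl alcohol, with the hydroxymethyl group on C3 and a hydrogen on the alkyne end C5. The hydrogen-bearing end C5 bonds to the methyl-bearing C1, and the hydroxymethyl-bearing C3 bonds to C8. In the same step, C1-C2 and C9-C8 each drop to a single bond, C2-C9 rises to a double bond, and C5-C3 drops from a triple to a double bond. On the right stands one molecule, a bicyclic lactone. C1 and C8 are its bridgeheads, linked by three bridges of two atoms each: the lactone's carbonyl carbon and oxygen, C2 and C9, and C5 and C3. C1 is now a quaternary carbon.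

Everything here is at B3LYP-D3(BJ)/def2-SVP in the gas phase, the geometries and harmonic frequencies too; in this class two molecules become one; a reaction energy here is the product side's energy less the reactant side's, taken between the separate, relaxed molecules of the two sides. A correction of +4.3 kcal/mol leads from this step's reaction energy of -38.1 kcal/mol in electronic energy to -33.8 kcal/mol with zero-point energy. Zero-point energy is what vibrations hold even at absolute zero; two molecules end as one, so free motion has turned into further vibrations, and the product side holds more zero-point energy. Across all classes, over 22,029 computed steps in which two molecules become one (none larger than 28 non-hydrogen atoms), the correction has a median of +4.5 kcal/mol, and four in five lie between +3.4 kcal/mol and +5.6 kcal/mol; where no class is known, add 4.5 kcal/mol to the electronic reaction energy and keep a margin of 1.1 kcal/mol. That margin comes from the classes counted, most of them cycloadditions, and holds less often outside them. Narrowed to this class (389 counted steps) the median correction is +4.1 kcal/mol and four in five fall between +3.7 kcal/mol and +4.6 kcal/mol; this step lies inside that range. On a further step of the class the estimate of the reaction energy with zero-point energy is its electronic reaction energy plus 4.1 kcal/mol, give or take 0.5 kcal/mol, that range's farthest reach from its median; neither margin says how accurate a reaction energy is at this level: each measures the spread of the correction. For this step the count of molecules alone leads to -33.6 kcal/mol, the calculation to -33.8 kcal/mol: a gap of 0.2 kcal/mol, inside the count's margin of 1.1 kcal/mol. Worked with the class's median, -38.1 kcal/mol plus 4.1 kcal/mol comes to -34.0 kcal/mol, 0.2 kcal/mol from the computed -33.8 kcal/mol, inside the class's margin of 0.5 kcal/mol; on this step neither rule is the closer.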